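The reactant side of `C[CH:4](O)C[CH:8]1C[O:5]1>>C[C:4]1(O)C[CH:8]1C[OH:5]` is an open chain that carries a methyl group and a hydroxyl group on one carbon, joined through a methylene group to a three-membered epoxide ring. On the product side a cyclopropane ring bears the hydroxyl and methyl groups and a hydroxymethyl arm. C8-C4 forms, O5-H4 forms, C4-H4 breaks and C8-O5 breaks.

Bond by bond, the Wiberg order (IAO basis, at B3LYP-D3(BJ)/def2-SVP) at the reactant end of the path, then at the transition state, then at the product end: C8-C4 0.00, 0.30, 0.94; O5-H4 0.00, 0.18, 0.87; C4-H4 0.92, 0.65, 0.00; C8-O5 0.93, 0.25, 0.03.

C8-O5 is the bond of the epoxide ring between the oxygen and the ring carbon that holds the chain, and O5-H4 joins that oxygen to the hydrogen drawn on the carbinol carbon; among the bonds that form or break the one furthest along at the transition state is C8-O5, which breaks, at 76% of its change in bond order; the one least far along is O5-H4, which forms, at 21%. The synchronicity at the transition state is 0.69: it is counted over the bonds that form or break (C8-C4, O5-H4, C4-H4 and C8-O5), and 1 would mean that all of them have gone through the same share of their change in bond order. O5-H4 makes up 57% of the stretching of the four forming and breaking bonds in the transition state's imaginary mode (529i cm-1): the largest share.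

Again reactant end, transition state, product end of the path: the named atoms' IAO charges, at B3LYP-D3(BJ)/def2-SVP, in e: C4 0.12, 0.12, 0.22; H4 0.14, 0.23, 0.33; O5 -0.41, -0.66, -0.53; C8 0.08, 0.05, -0.15.

O5 is the ring oxygen of the epoxide in the reactant and the oxygen of the hydroxymethyl group in the product, and of the three places it is at the transition state that O5 is most negative: by 0.25 e against the reactant end of the path, by 0.13 e against the product end. Reactant end of the path, transition state, product end: in that order, the sum of the Wiberg orders of the changing bonds that end at one atom: O5 (O5-H4 and C8-O5): 0.93, 0.43, 0.90, the transition state's the lowest of the three. Lowest at the transition state, by 0.10 or more against both ends, in 95, neither lowest nor highest by that much in 5, highest in 0: that is how the sum of the orders of an atom's changing bonds stands in every 100 named atoms, in the steps computed for this set as this one was, that have two or more such bonds and are more negative at the transition state than at either end of the path; O5 is among the 95 with the lowest sum at the transition state.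

For this step, in which the reacting atoms C4, H4, O5 and C8 form a ring of four atoms at the transition state, the calculation gives a barrier in electronic energy above the minimum at the reactant end of the path at ωB97M-V/def2-TZVP//B3LYP-D3(BJ)/def2-SVP in the gas phase that comes to 73.8 kcal/mol.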